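The discussion starts at the reactant end of the path, with the anion `COc1cc2[c:6]([C:7](=[O:3])[O-:1])[n:10][o:2][c:4]2cc1Cl` intact. The anion contains a five-membered ring fused to a six-membered ring, and the six-membered ring bears a methoxy group and a chlorine atom. In the five-membered ring, C6 is bonded to N10, N10 to O2, and O2 to C4. C6 also carries the carboxylate group, in which C7 is bonded to O3 and to O1, the oxygen drawn with the negative charge.

The step under discussion is drawn as `COc1cc2[c:6]([C:7](=[O:3])[O-:1])[n:10][o:2][c:4]2cc1Cl>>COc1cc([C:6]#[N:10])[c:4]([O-:2])cc1Cl.[C:7](=[O:3])=[O:1]`. The step drawn here, read from left to right, is a Kemp decarboxylation, in which a 1,2-benzisoxazole-3-carboxylate loses carbon dioxide in one step as the N-O bond breaks.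

A comparison of the two sides shows that two bonds break: C7-C6 and N10-O2. C7 leaves with O1 and O3 as carbon dioxide, and C6 and N10 become the cyano group. O2 remains on C4 and carries the negative charge in the drawing of `COc1cc(C#N)c([O-])cc1Cl`. The methoxy group, the chlorine atom and the six-membered ring appear on the right-hand side as well. The drawing leaves open how the two breaks are spaced along the path and how high that path climbs. What can be stated on these matters is confined to one computed path, from one minimum to the other.

For the numbers that now enter, one convention applies: unless something else is named, an energy here is an electronic energy at B3LYP-D3(BJ)/ma-def2-SVP (with p functions on hydrogen) in a conductor-like polarizable continuum model of acetonitrile, and a barrier is counted from the minimum at the reactant end of the path; the geometries were optimised in that medium too. Throughout, the bond orders are of Wiberg's kind, in the IAO basis.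

Attention goes to C7-C6 and N10-O2, beginning close to the reactant end. 3% into the stretch of the path in which the bonds change, the electronic energy at B3LYP-D3(BJ)/ma-def2-SVP (with p functions on hydrogen) in a conductor-like polarizable continuum model of acetonitrile stands at 4.4 kcal/mol above the minimum at the reactant end of the path; C7-C6 is 1.56 Å long (bond order 0.87), N10-O2 is 1.48 Å long (0.98).

Do C7-C6 and N10-O2 change together, or one after the other? Along the path N10-O2 changes before C7-C6. In the calculation, N10-O2 reaches half of its change at 43% of the stretch of the path in which the bonds change, and C7-C6 reaches half of its change at 59% of that stretch.

Where does the transition state lie? The transition state lies at 56% of that stretch.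

Which of the two bonds has come further there? N10-O2 is further along than C7-C6 at the transition state.

How far have the two bonds travelled in bond order at that saddle point? The two breaking bonds have made 57% of their change in bond order at the transition state, on average: by that measure (under 40% early, over 60% late) it is central; where it lies on the way, in per cent of the stretch, is another measure.

How high does the path climb to reach it? The calculation arrives at a barrier in electronic energy above the minimum at the reactant end of the path at B3LYP-D3(BJ)/ma-def2-SVP (with p functions on hydrogen) in a conductor-like polarizable continuum model of acetonitrile that comes to 21.4 kcal/mol. Beside it stands a barrier in electronic energy above the minimum at the reactant end of the path at ωB97M-V/def2-TZVP//B3LYP-D3(BJ)/ma-def2-SVP (with p functions on hydrogen) in a conductor-like polarizable continuum model of acetonitrile that comes to 29.3 kcal/mol.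

Beyond the saddle point, the bonds to look at are again C7-C6 and N10-O2. 100% into the stretch of the path in which the bonds change, the electronic energy at B3LYP-D3(BJ)/ma-def2-SVP (with p functions on hydrogen) in a conductor-like polarizable continuum model of acetonitrile stands at 5.2 kcal/mol above the minimum at the reactant end of the path; C7-C6 is 2.29 Å long (bond order 0.07), N10-O2 is 2.51 Å long (0.05).

At 100% of that stretch the path is not yet at its end: the energy there lies 27.8 kcal/mol above the minimum at the product end of the path. The step has a reaction energy of -22.6 kcal/mol in electronic energy between the minima at the two ends of the path at B3LYP-D3(BJ)/ma-def2-SVP (with p functions on hydrogen) in a conductor-like polarizable continuum model of acetonitrile.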